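`C=C/[CH:7]=[C:4](N1CCCC1)\[CH:3]=[CH:8]/[CH3:6]`

A: As drawn, a pyrrolidine ring is joined through its nitrogen to C4, a vinyl group sits on C7, and C6 is a methyl carbon on C8. The step is `C=C/[CH:7]=[C:4](N1CCCC1)\[CH:3]=[CH:8]/[CH3:6]>>C=C[CH2:7]/[C:4](N1CCCC1)=[CH:3]\[CH:8]=[CH2:6]`.

B: What kind of step is that?

A: The step drawn here, read from left to right, is a [1,5]-sigmatropic hydrogen shift.

B: Which bonds are involved?

A: H6-C7 forms and H6-C6 breaks. C6-C8 rises to a double bond, and so does C3-C4. C8-C3 drops to a single bond, and so does C4-C7.

B: What would one expect for the climb, from these structures alone?

A: The forecaster reasoned that a strong carbon-hydrogen bond would have to be partly broken. It reasoned that the chain would also have to bend into a ring. It expected the nitrogen lone pair on C4 to bring the barrier down somewhat.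

B: And the energy of the step?

A: The forecaster reasoned that the vinyl group would end up isolated on the new saturated carbon C7. It thought that one conjugative interaction would be lost that way. It also thought that a disubstituted alkene would give way to a terminal one. The forecaster expected the step to be uphill on balance.

B: Then let us fix the terms.

A: Agreed: unless something else is named, an energy here is an electronic energy at ωB97M-V/def2-TZVP on geometries from B3LYP-D3(BJ)/def2-SVP in the gas phase and a barrier is counted from the reactant at its lowest located minimum. The calculation arrives at a 39.7 kcal/mol barrier at ωB97M-V/def2-TZVP//B3LYP-D3(BJ)/def2-SVP in the gas phase, in electronic energy, above the reactant at its lowest located minimum. The blind forecast of 34.0 kcal/mol for the barrier in electronic energy above the reactant at its lowest located minimum at ωB97M-V/def2-TZVP//B3LYP-D3(BJ)/def2-SVP in the gas phase proved 5.7 kcal/mol too low.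

B: Now add the zero-point term.

A: That brings a 36.9 kcal/mol barrier at ωB97M-V/def2-TZVP//B3LYP-D3(BJ)/def2-SVP in the gas phase, in electronic energy with zero-point energy, above the reactant at its lowest located minimum.

B: Enthalpy next?

A: Here we have a 36.2 kcal/mol barrier at ωB97M-V/def2-TZVP//B3LYP-D3(BJ)/def2-SVP in the gas phase, in enthalpy, above the reactant at its lowest located minimum.

B: What is the free energy of activation, exactly?

A: It is the gap between the reactant and the saddle point with the thermal and entropy terms counted in. The computed value is a 37.9 kcal/mol barrier at ωB97M-V/def2-TZVP//B3LYP-D3(BJ)/def2-SVP in the gas phase, in free energy (harmonic, 1 atm), above the reactant at its lowest located minimum.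

B: And the treatment of the low modes?

A: Their correction leads to a 37.7 kcal/mol barrier at ωB97M-V/def2-TZVP//B3LYP-D3(BJ)/def2-SVP in the gas phase, in free energy (low modes after Grimme, 1 atm), above the reactant at its lowest located minimum.

B: What about the standard state?

A: The harmonic treatment then comes to a 37.9 kcal/mol barrier at ωB97M-V/def2-TZVP//B3LYP-D3(BJ)/def2-SVP in the gas phase, in free energy (harmonic, 1 M), above the reactant at its lowest located minimum. The corrected treatment comes to a 37.7 kcal/mol barrier at ωB97M-V/def2-TZVP//B3LYP-D3(BJ)/def2-SVP in the gas phase, in free energy (low modes after Grimme, 1 M), above the reactant at its lowest located minimum.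

B: Does the count have another starting point?

A: Yes, the path has its own minimum at the reactant end, and the calculation places there a 35.1 kcal/mol barrier at ωB97M-V/def2-TZVP//B3LYP-D3(BJ)/def2-SVP in the gas phase, in electronic energy, above the minimum at the reactant end of the path.

B: Where does the step lead?

A: The path shows a reaction energy of 0.2 kcal/mol at ωB97M-V/def2-TZVP//B3LYP-D3(BJ)/def2-SVP in the gas phase, in electronic energy, between the minima at the two ends of the path. The geometry method reports a reaction energy of 2.0 kcal/mol at B3LYP-D3(BJ)/def2-SVP in the gas phase, in electronic energy, between the minima at the two ends of the path. The step has a reaction energy of 3.6 kcal/mol at ωB97M-V/def2-TZVP//B3LYP-D3(BJ)/def2-SVP in the gas phase, in electronic energy, between the reactant and the product, each at its lowest located minimum. The blind forecast of 4.0 kcal/mol for the reaction energy in electronic energy between the reactant and the product, each at its lowest located minimum at ωB97M-V/def2-TZVP//B3LYP-D3(BJ)/def2-SVP in the gas phase proved 0.4 kcal/mol too high, which counts as a hit.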